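What did the forecaster have in hand? Only the drawn structures, the list of bonds that change, and the question; no energy, no length, no bond order. The reaction as drawn is `CC(=O)/[CH:5]=[CH:8]/[CH:2]=[CH2:6].C=C[CH:7]=[O:4]>>C=C[C@@H:7]1[CH2:6][CH:2]=[CH:8][C@@H:5](C(C)=O)[O:4]1`, and partner A is `[CH2:6]=[CH:2]/[CH:8]=[CH:5]/C(C)=O`, which bears C2, C5, C6 and C8, and partner B is `C=C[CH:7]=[O:4]`, which bears O4 and C7. Two bonds form, C6-C7 and C5-O4, and they close a six-membered ring that contains the oxygen. The acetyl group stands on C5, and a vinyl group stands on C7.

From this the forecaster reasoned that the acetyl group would pull electron density out of the four-carbon unit. It thought that the carbonyl group of the other molecule would itself be short of electrons. The forecaster concluded that neither side should donate well to the other, so the barrier should lie above that of a plain carbon diene with a plain alkene. On the lengths, the forecaster mistook C6 for the nucleophilic end, though the acetyl group makes it the diene's electrophilic end, and argued that C7 should be the electrophilic site. It therefore expected the carbon-carbon contact to be the tighter of the two. The carbon-oxygen contact, in the forecaster's view, should stay the longer one. With both contacts expected to be stretched against their final lengths, and with the barrier it expected, the forecaster judged that the saddle point would be central.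

What has to be known to test this? The geometry comes to hand before any energy. The optimised saddle point, a ring of six reacting atoms in the exo shape, with the acetyl carbonyl group s-cis to the reacting double bond beside it, has C6-C7 measuring 2.01 Å at the transition state. The forecast of 2.04 Å for C6-C7 came out 0.03 Å too long, which counts as a hit. And the other contact? The same structure shows C5-O4 measuring 2.01 Å. For the bond to oxygen, the forecast of 2.28 Å for C5-O4 came out 0.27 Å too long.

A length alone does not say how far a bond has come, and a second yardstick is needed: by bond order is meant the Wiberg bond order in the IAO basis, by charge the IAO charge, at B3LYP-D3(BJ)/def2-SVP. On that yardstick, C6-C7 has made 50% of its change in bond order at the transition state, and C5-O4 has made 39% of its change in bond order. The calculation also finds that on average the two forming bonds stand at 45% of their change in bond order. As to where the saddle point lies along the path, the blind forecast that the transition state would be central holds: the saddle point is central.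

How high, then, is the climb? A convention has to be fixed before the number means anything: what follows is electronic energy at ωB97M-V/def2-TZVP on geometries from B3LYP-D3(BJ)/def2-SVP in the gas phase wherever nothing else is named, with each barrier counted from the separated molecules. What does it cost to bend the two molecules into shape, and what comes back? In the decomposition, the 29.5 kcal/mol of electronic energy to distort partner A, the 16.0 kcal/mol of electronic energy to distort partner B and the electronic interaction energy of -21.7 kcal/mol between them add up to the barrier of 23.8 kcal/mol in electronic energy above the separated molecules at B3LYP-D3(BJ)/def2-SVP in the gas phase. At the level that the question named, the reaction has a barrier of 28.4 kcal/mol in electronic energy above the separated molecules at ωB97M-V/def2-TZVP//B3LYP-D3(BJ)/def2-SVP in the gas phase. On the height of that climb, the blind forecast of 27.5 kcal/mol for the barrier in electronic energy above the separated molecules at ωB97M-V/def2-TZVP//B3LYP-D3(BJ)/def2-SVP in the gas phase came out 0.9 kcal/mol too low, which counts as a hit.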